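`C=C/[CH:4]=[N+:1](/C)[O-:7].C1C[CH:6]=[CH:3]1`

Bonds to make: C4-C3 and O7-C6, in `C=C/[CH:4]=[N+:1](/C)[O-:7].C1C[CH:6]=[CH:3]1>>C=C[C@H:4]1[N:1](C)[O:7][C@H:6]2CC[C@@H:3]12`. Nothing is drawn as breaking outright, but two double bonds get used up. C4-N1 drops to a single bond. C3-C6 drops to a single bond. N1-O7 is drawn single on both sides, and the formal charges on N1 and O7 are gone in the product.

Reading the partners: the open-chain one carries a vinyl group on C4 and a methyl group on N1, with the positive charge on N1 and the negative charge on O7. The other is a four-membered ring with C3 and C6 as its alkene carbons and two methylene carbons closing the ring. In the product, C4, N1, O7, C6 and C3 make a five-membered ring, which shares the C3-C6 edge with the four-membered ring. The vinyl group stays on C4 and the methyl group stays on N1.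

The step drawn here, read from left to right, is a 1,3-dipolar cycloaddition of a nitrone to an alkene.

The geometries come from B3LYP-D3(BJ)/def2-SVP in the gas phase: the saddle point and the minima on both sides were optimised there, and every other level here is a single point on those structures. At the saddle point the reacting atoms form a ring of five atoms, and this is the exo case.

What I want to pin down: how high is the barrier at the level of the geometry? What does a single point at M06-2X/6-31G(d) do to that number? What does one at ωB97M-V/def2-TZVP do? And what is the reaction energy at each of the three?

One convention before any energy: unless the sentence names something else, read every energy as electronic energy at B3LYP-D3(BJ)/def2-SVP in the gas phase and every barrier as measured from the separated molecules.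

Shifts before values, to keep them straight. Take the first single-point level: in electronic energy in the gas phase, the change from B3LYP-D3(BJ)/def2-SVP to M06-2X/6-31G(d)//B3LYP-D3(BJ)/def2-SVP moves the barrier, counted from the separated molecules, by 1.0 kcal/mol: the two values count as about the same. On to the second: in electronic energy in the gas phase, the change from B3LYP-D3(BJ)/def2-SVP to ωB97M-V/def2-TZVP//B3LYP-D3(BJ)/def2-SVP raises the barrier, counted from the separated molecules, by 4.4 kcal/mol.

Now the values behind those shifts: the barrier in electronic energy above the separated molecules in the gas phase, always with the saddle point and the minima on both sides as optimised at B3LYP-D3(BJ)/def2-SVP, comes to 10.1 kcal/mol at B3LYP-D3(BJ)/def2-SVP, 11.1 kcal/mol at M06-2X/6-31G(d) and 14.5 kcal/mol at ωB97M-V/def2-TZVP.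

Last question, the reaction energy, level by level. The calculation places the step at a -32.9 kcal/mol reaction energy at B3LYP-D3(BJ)/def2-SVP in the gas phase, in electronic energy, between the separate, relaxed molecules of the two sides. Beside that I note a -42.8 kcal/mol reaction energy at M06-2X/6-31G(d)//B3LYP-D3(BJ)/def2-SVP in the gas phase, in electronic energy, between the separate, relaxed molecules of the two sides. The third entry in these notes is a -38.4 kcal/mol reaction energy at ωB97M-V/def2-TZVP//B3LYP-D3(BJ)/def2-SVP in the gas phase, in electronic energy, between the separate, relaxed molecules of the two sides.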